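Question: what becomes of the atoms of this step, read from left to right, and what does the calculation give for its two sides?

In the reaction as drawn, `C[C:8]([CH3:3])=[CH:6]/[C:5](C)=[N:1]/c1ccc(Br)cc1>>C[C:8](=[CH2:3])/[CH:6]=[C:5](/C)[NH:1]c1ccc(Br)cc1`, N1 carries a para-bromophenyl ring, C5 a methyl group, C6 one hydrogen, and C8 two methyl groups, of which C3 is the one that bears H3.

The step drawn here, read from left to right, is a [1,5] sigmatropic shift of hydrogen from a methyl group, cis to the imine carbon and facing the lone pair of nitrogen, to the nitrogen of a 1-azadiene, giving a dienamine.

The molecule on the left is the open-chain azadiene, with N1, C5, C6 and C8 in a row and a double bond at each end of that row. The molecule on the right is the dienamine, an open chain as well, in which N1 bears the former H3, the bromophenyl ring and C5, and C3 is a methylene end with two hydrogens where the left side has three. New on the product side is the N1-H3 bond, and the C3-H3 bond is gone: H3 passes from C3 to N1. C3-C8 rises to a double bond, and C6-C5 rises to a double bond. C8-C6 drops to a single bond, and C5-N1 drops to a single bond.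

Electronic energies in the gas phase are used throughout; reaction energies are differences between the reactant and the product, each at its lowest located minimum; both levels are run on one set of geometries, from B3LYP-D3(BJ)/def2-SVP. This step's reaction energy is 3.7 kcal/mol at M06-2X/def2-TZVP and 5.2 kcal/mol at ωB97M-V/def2-TZVP: a shift of +1.5 kcal/mol. Among the 193 steps counted for this class, the same change of level shifts the reaction energy by +1.1 kcal/mol in the median, by +0.6 kcal/mol to +1.5 kcal/mol in eight of ten; this step is among those counted and lies at the upper end of that span. For a further step of this class, add 1.1 kcal/mol to the value at M06-2X/def2-TZVP, and the result estimates that step's reaction energy at ωB97M-V/def2-TZVP, allowing 0.5 kcal/mol (how far that span reaches from its median); the margin tells how well the one level can stand in for the other in this class, not how accurate either is. This step by the rule: 3.7 kcal/mol plus 1.1 kcal/mol comes to 4.8 kcal/mol; the calculation at ωB97M-V/def2-TZVP has 5.2 kcal/mol, 0.4 kcal/mol away, inside the margin; the rule aside, 1.5 kcal/mol separates the value at M06-2X/def2-TZVP from the value at ωB97M-V/def2-TZVP.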